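`COc1ccccc1[C:3]([CH2:8][CH2:1][CH:9]=[CH2:2])=[CH2:5]`

On C3 of the reacting skeleton sits a phenyl ring that carries a methoxy group on the ring carbon next to the point of attachment, while C1, C2, C5, C8 and C9 bear only hydrogen. Drawn in full, the step is `COc1ccccc1[C:3]([CH2:8][CH2:1][CH:9]=[CH2:2])=[CH2:5]>>COc1ccccc1[C:3](=[CH2:8])[CH2:5][CH2:2][CH:9]=[CH2:1]`. C2-C5 forms and C1-C8 breaks; in the same step C9-C1 and C8-C3 each rise to a double bond, while C2-C9 and C3-C5 each drop to a single bond. The step drawn here, read from left to right, is a Cope rearrangement. The molecules on the two sides of this step are the same, though atoms have changed places: the step is degenerate. At the transition state the reacting atoms form a ring of six atoms, in a chair shape.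

The forecaster reasoned that the aryl ring should stabilize the centre at C3 and lower the barrier below that of the unsubstituted parent. The forecaster thought the methoxy group would twist the ring out of full conjugation and would limit that gain. The forecaster judged the barrier from that of the parent, set down by this reduction. The forecaster reasoned that both ends were the same compound. It reasoned that a change of rotamer was the only possible difference, and it expected the two ends to lie level in energy.

What follows is electronic energy at ωB97M-V/def2-TZVP on geometries from B3LYP-D3(BJ)/def2-SVP in the gas phase, with each barrier counted from the reactant at its lowest located minimum, wherever nothing else is named. The calculation gives the step a barrier that comes to 38.7 kcal/mol above the reactant at its lowest located minimum, in electronic energy at ωB97M-V/def2-TZVP//B3LYP-D3(BJ)/def2-SVP in the gas phase. The blind forecast of 29.0 kcal/mol for the barrier in electronic energy above the reactant at its lowest located minimum at ωB97M-V/def2-TZVP//B3LYP-D3(BJ)/def2-SVP in the gas phase came out 9.7 kcal/mol too low.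

With zero-point energy included, the step shows a barrier that comes to 38.7 kcal/mol above the reactant at its lowest located minimum, in electronic energy with zero-point energy at ωB97M-V/def2-TZVP//B3LYP-D3(BJ)/def2-SVP in the gas phase. The next kind of energy along gives a barrier that comes to 37.8 kcal/mol above the reactant at its lowest located minimum, in enthalpy at ωB97M-V/def2-TZVP//B3LYP-D3(BJ)/def2-SVP in the gas phase. Then comes a barrier that comes to 40.3 kcal/mol above the reactant at its lowest located minimum, in free energy (harmonic, 1 atm) at ωB97M-V/def2-TZVP//B3LYP-D3(BJ)/def2-SVP in the gas phase. The treatment of low modes after Grimme places the entropy of each vibration between that of a harmonic oscillator and that of a free rotor, closer to the rotor the softer the vibration, and leaves zero-point energy and enthalpy harmonic. With that treatment the step shows a barrier that comes to 39.8 kcal/mol above the reactant at its lowest located minimum, in free energy (low modes after Grimme, 1 atm) at ωB97M-V/def2-TZVP//B3LYP-D3(BJ)/def2-SVP in the gas phase. At the other standard state, the harmonic treatment gives a barrier that comes to 40.3 kcal/mol above the reactant at its lowest located minimum, in free energy (harmonic, 1 M) at ωB97M-V/def2-TZVP//B3LYP-D3(BJ)/def2-SVP in the gas phase. The low-mode treatment there gives a barrier that comes to 39.8 kcal/mol above the reactant at its lowest located minimum, in free energy (low modes after Grimme, 1 M) at ωB97M-V/def2-TZVP//B3LYP-D3(BJ)/def2-SVP in the gas phase.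

The same geometries can also be taken through other levels of theory. Level after level on the same structures (the saddle point and the minima on both sides, from B3LYP-D3(BJ)/def2-SVP), the barrier in electronic energy above the reactant at its lowest located minimum in the gas phase reads 32.4 kcal/mol at B3LYP-D3(BJ)/def2-SVP, 34.0 kcal/mol at M06-2X/6-31G(d), 36.3 kcal/mol at ωB97X-D/def2-SVP, 37.4 kcal/mol at ωB97X-D/def2-TZVP and 38.7 kcal/mol at ωB97M-V/def2-TZVP. Set against the geometry's own level, going from B3LYP-D3(BJ)/def2-SVP to M06-2X/6-31G(d)//B3LYP-D3(BJ)/def2-SVP, in electronic energy in the gas phase, raises the barrier, counted from the reactant at its lowest located minimum, by 1.6 kcal/mol. Next in the series, going from B3LYP-D3(BJ)/def2-SVP to ωB97X-D/def2-SVP//B3LYP-D3(BJ)/def2-SVP, in electronic energy in the gas phase, raises the barrier, counted from the reactant at its lowest located minimum, by 3.9 kcal/mol. Last in this comparison, going from B3LYP-D3(BJ)/def2-SVP to ωB97X-D/def2-TZVP//B3LYP-D3(BJ)/def2-SVP, in electronic energy in the gas phase, raises the barrier, counted from the reactant at its lowest located minimum, by 5.0 kcal/mol.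

The step closes on a reaction energy that comes to 0.0 kcal/mol between the reactant and the product, each at its lowest located minimum, in electronic energy at ωB97M-V/def2-TZVP//B3LYP-D3(BJ)/def2-SVP in the gas phase. The blind forecast of 0.0 kcal/mol for the reaction energy in electronic energy between the reactant and the product, each at its lowest located minimum at ωB97M-V/def2-TZVP//B3LYP-D3(BJ)/def2-SVP in the gas phase came out exactly right, which counts as a hit. The path itself carries a reaction energy that comes to 1.7 kcal/mol between the minima at the two ends of the path, in electronic energy at ωB97M-V/def2-TZVP//B3LYP-D3(BJ)/def2-SVP in the gas phase. The same path also carries a reaction energy that comes to 1.4 kcal/mol between the minima at the two ends of the path, in electronic energy at B3LYP-D3(BJ)/def2-SVP in the gas phase.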